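`O=[N+]([O-])[C:8](=[CH2:9])[CH2:4][S:3][C:6]#[N:2]`

A nitro group sits on C8 in `O=[N+]([O-])[C:8](=[CH2:9])[CH2:4][S:3][C:6]#[N:2]>>O=[N+]([O-])[C:8]([CH2:9][N:2]=[C:6]=[S:3])=[CH2:4]`, next to both reacting carbons: C9, the methylene end of the C8-C9 double bond, and C4, the methylene carbon that carries S3. The step drawn here, read from left to right, is a [3,3]-sigmatropic rearrangement of an allylic cyanate or thiocyanate to an isocyanate or isothiocyanate. The reactant is a nitro-substituted allyl thiocyanate: S3 links C4 to C6, and C6 is joined to N2 by a triple bond. The product is the corresponding allyl isothiocyanate, in which C9 carries N2 and the chain of N2, C6 and S3 ends in a terminal sulfur. The new bond N2-C9 forms at the nitrogen end of the cyano group, and S3-C4 breaks. C8-C9 drops to a single bond, C4-C8 rises to a double bond and C6-S3 rises to a double bond, while N2-C6, triple in the reactant, is a double bond in the product. At the saddle point the reacting atoms N2, C6, S3, C4, C8 and C9 form a ring of six atoms. All barriers rest on electronic energies from B3LYP-D3(BJ)/def2-SVP; every barrier is taken from the reactant at its lowest located minimum; no structure was relaxed in a solvent model: each such model acts on the gas-phase geometries as they are. This step's barrier is 19.7 kcal/mol in a conductor-like polarizable continuum model of acetonitrile and 18.7 kcal/mol in the SMD (solvation model based on density) continuum model of acetonitrile: a change of -1.0 kcal/mol. With 384 steps of this class counted, the same change of model shifts the barrier by -0.7 kcal/mol in the median, and by -1.3 kcal/mol to -0.3 kcal/mol in eight of ten; this step, itself counted, lies within that span. If a further step of this class is in question, take 0.7 kcal/mol off the value in the conductor-like model of acetonitrile, and the result estimates that step's barrier in the SMD model of acetonitrile; the margin on that is 0.6 kcal/mol, the span's greatest distance from the median; such a margin leaves each model's own error aside; the margin of this class is larger than half of its median shift (0.6 kcal/mol against 0.7 kcal/mol): in eight of ten counted steps the barrier shifts the same way, by -1.3 kcal/mol at one end and -0.3 kcal/mol at the other. With this step's own numbers the rule reads 19.7 kcal/mol less 0.7 kcal/mol, or 19.0 kcal/mol, while the SMD model of acetonitrile gives 18.7 kcal/mol, and that leaves 0.3 kcal/mol, inside the margin; the barrier in the conductor-like model of acetonitrile, left as it is, lies 1.0 kcal/mol from the value computed in the SMD model of acetonitrile. On the same geometries the more reliable ωB97M-V/def2-TZVP puts this step's gas-phase barrier 7.8 kcal/mol higher than B3LYP-D3(BJ)/def2-SVP does.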